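`N#Cc1ccc(-c2cc[c:4]([N+:3]#[C-:6])cc2)cc1`

C4-C6 has to form. C4-N3 has to break. That is the whole list of changing bonds, and I start from it. One bond forms and one breaks, so I have exactly two distances to follow.

I write the reactant as `N#Cc1ccc(-c2cc[c:4]([N+:3]#[C-:6])cc2)cc1` and the product as `N#Cc1ccc(-c2cc[c:4]([C:6]#[N:3])cc2)cc1`.

The step drawn here, read from left to right, is a rearrangement of an isocyanide to a nitrile.

Now I read the drawings. Two six-membered rings are joined by a single bond. One ring carries a cyano group, and that group stands unchanged on both sides of the arrow. The other ring holds C4. In the reactant C4 is bonded to N3. N3 carries a formal plus charge, and C6 is the outer atom with a formal minus charge. In the product C4 is bonded to C6, N3 is the outer atom, and both formal charges are gone. N3 and C6 are joined by a triple bond in both drawings. So that pair stays joined, and C4 swaps one partner for the other.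

C4 is the one atom that belongs to both changing bonds. I hold on to that. C4 to C6 starts as a contact with no drawn bond, and C4 to N3 starts as a drawn bond. On the product side the roles swap.

I have four questions. Does the path run in one stage or in more? Where does the transition state lie? How high is the barrier? And do the two bonds change together or one after the other?

I fix my terms now, ahead of any energy. The level is B3LYP-D3(BJ)/def2-SVP in the gas phase and the energies are given in electronic energy, unless something else is named; a barrier is counted from the minimum at the reactant end of the path. By bond order is meant the Wiberg bond order in the IAO basis.

I take the shape of the path to begin with. The path runs in one stage.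

Next, the place of the transition state. The transition state comes at 63% of the stretch of the path in which the bonds change. Judged by how far the bond changes have come, the transition state is late.

I go straight to that point. What do C4-C6 and C4-N3 look like there? I want both lengths, both bond orders and the energy. 63% into the stretch of the path in which the bonds change, the electronic energy at B3LYP-D3(BJ)/def2-SVP in the gas phase stands at 42.1 kcal/mol above the minimum at the reactant end of the path; C4-C6 is 1.63 Å long (bond order 0.69), C4-N3 is 1.78 Å long (0.45).

I write down the height of the step. The calculation puts it at a barrier of 42.1 kcal/mol in electronic energy above the minimum at the reactant end of the path at B3LYP-D3(BJ)/def2-SVP in the gas phase. Beside it I set a barrier of 37.2 kcal/mol in electronic energy above the minimum at the reactant end of the path at ωB97M-V/def2-TZVP//B3LYP-D3(BJ)/def2-SVP in the gas phase.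

Now the order of the two bonds. I take each one on its own. C4-C6 reaches half of its change at 53% of the stretch of the path in which the bonds change. C4-N3 reaches half of its change at 57% of that stretch.

I walk on past the transition state. The two bonds to read are still C4-C6 and C4-N3, and I keep an eye on the energy. 98% into the stretch of the path in which the bonds change, the electronic energy at B3LYP-D3(BJ)/def2-SVP in the gas phase stands at 22.1 kcal/mol above the minimum at the reactant end of the path; C4-C6 is 1.48 Å long (bond order 1.00), C4-N3 is 2.20 Å long (0.06). The point at 98% of that stretch is not the path's end: its energy stands 41.3 kcal/mol above the minimum at the product end of the path. The step has a reaction energy in electronic energy between the minima at the two ends of the path at B3LYP-D3(BJ)/def2-SVP in the gas phase that comes to -19.2 kcal/mol.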